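Let us start with the two molecules on the board. On the left stands `C1C[N+:5]([O-:9])=[CH:4]C1`, a five-membered ring in which N5 carries O9 and is double-bonded to C4, and C4 carries a single hydrogen. N5 bears the formal positive charge and O9 the formal negative one. Its partner is `CCOC[C:8]#[CH:6]`. C6 is the alkyne end with its hydrogen, and C8 carries a methylene group, linked through an ether oxygen to an ethyl group. On the right we draw `CCOC[C:8]1=[CH:6][O:9][N:5]2CCC[C@H:4]21`. Reading across, C4-C8 forms and O9-C6 forms. C4-N5 drops to a single bond, and the triple bond between C8 and C6 is drawn double.

The step drawn here, read from left to right, is a 1,3-dipolar cycloaddition of a nitrone to an alkyne.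

We locate the saddle point and the minima on both sides at B3LYP-D3(BJ)/def2-SVP; at the saddle point, C4, C8, C6, O9 and N5 form a ring of five atoms. Every other level enters as a single point on those optimised structures. How high is the barrier at each level, and what does the reaction energy come to?

What follows is electronic energy at B3LYP-D3(BJ)/def2-SVP in the gas phase, with each barrier counted from the separated molecules, wherever nothing else is named. The calculation gives a barrier of 7.1 kcal/mol in electronic energy above the separated molecules at B3LYP-D3(BJ)/def2-SVP in the gas phase. The step as drawn comes with a reaction energy that comes to -51.5 kcal/mol in electronic energy between the separate, relaxed molecules of the two sides at B3LYP-D3(BJ)/def2-SVP in the gas phase.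

Now we write M06-2X/6-31G(d) on the board. Its single point yields a barrier of 8.8 kcal/mol in electronic energy above the separated molecules at M06-2X/6-31G(d)//B3LYP-D3(BJ)/def2-SVP in the gas phase. Across the reaction we have a reaction energy that comes to -57.3 kcal/mol in electronic energy between the separate, relaxed molecules of the two sides at M06-2X/6-31G(d)//B3LYP-D3(BJ)/def2-SVP in the gas phase. From B3LYP-D3(BJ)/def2-SVP to M06-2X/6-31G(d)//B3LYP-D3(BJ)/def2-SVP the barrier, counted from the separated molecules, rises by 1.7 kcal/mol; both barriers are in electronic energy in the gas phase.

We turn to ωB97M-V/def2-TZVP. Here we read a barrier of 12.8 kcal/mol in electronic energy above the separated molecules at ωB97M-V/def2-TZVP//B3LYP-D3(BJ)/def2-SVP in the gas phase. For the two sides of the step we note a reaction energy that comes to -51.5 kcal/mol in electronic energy between the separate, relaxed molecules of the two sides at ωB97M-V/def2-TZVP//B3LYP-D3(BJ)/def2-SVP in the gas phase. From B3LYP-D3(BJ)/def2-SVP to ωB97M-V/def2-TZVP//B3LYP-D3(BJ)/def2-SVP the barrier, counted from the separated molecules, rises by 5.7 kcal/mol; both barriers are in electronic energy in the gas phase.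

Three entries remain, one functional with three basis sets: ωB97X-D/def2-SVP, ωB97X-D/def2-TZVP and ωB97X-D/6-311+G(d,p). We take them in that order. The opening entry brings a barrier of 9.2 kcal/mol in electronic energy above the separated molecules at ωB97X-D/def2-SVP//B3LYP-D3(BJ)/def2-SVP in the gas phase. Beside it we put a reaction energy that comes to -56.4 kcal/mol in electronic energy between the separate, relaxed molecules of the two sides at ωB97X-D/def2-SVP//B3LYP-D3(BJ)/def2-SVP in the gas phase. From B3LYP-D3(BJ)/def2-SVP to ωB97X-D/def2-SVP//B3LYP-D3(BJ)/def2-SVP the barrier, counted from the separated molecules, rises by 2.1 kcal/mol; both barriers are in electronic energy in the gas phase.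

The second entry brings a barrier of 14.9 kcal/mol in electronic energy above the separated molecules at ωB97X-D/def2-TZVP//B3LYP-D3(BJ)/def2-SVP in the gas phase. Its partner on the board is a reaction energy that comes to -49.2 kcal/mol in electronic energy between the separate, relaxed molecules of the two sides at ωB97X-D/def2-TZVP//B3LYP-D3(BJ)/def2-SVP in the gas phase. From B3LYP-D3(BJ)/def2-SVP to ωB97X-D/def2-TZVP//B3LYP-D3(BJ)/def2-SVP the barrier, counted from the separated molecules, rises by 7.8 kcal/mol; both barriers are in electronic energy in the gas phase.

The third entry closes the column with a barrier of 13.3 kcal/mol in electronic energy above the separated molecules at ωB97X-D/6-311+G(d,p)//B3LYP-D3(BJ)/def2-SVP in the gas phase. We complete the row with a reaction energy that comes to -49.8 kcal/mol in electronic energy between the separate, relaxed molecules of the two sides at ωB97X-D/6-311+G(d,p)//B3LYP-D3(BJ)/def2-SVP in the gas phase. From B3LYP-D3(BJ)/def2-SVP to ωB97X-D/6-311+G(d,p)//B3LYP-D3(BJ)/def2-SVP the barrier, counted from the separated molecules, rises by 6.2 kcal/mol; both barriers are in electronic energy in the gas phase.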